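`COC(=O)C[C:9](=[CH2:7])[CH2:8][S@@:2](C)=[O:6]>>COC(=O)C[C:9]([CH2:7][O:6][S:2]C)=[CH2:8]`

`COC(OC)[C:9](=[CH2:7])[CH2:8][S@@:2](C)=[O:6]>>COC(OC)[C:9]([CH2:7][O:6][S:2]C)=[CH2:8]`

Each of the two reactions drawn here, read from left to right, is a [2,3]-sigmatropic rearrangement of an allylic sulfoxide or selenoxide (the Mislow-Evans type).

The single change between the two structures is the group on C9: the (methoxycarbonyl)methyl member has a methylene there that leads to a methyl ester, and the dimethoxymethyl member has one carbon bearing two methoxy groups. Otherwise the two molecules are alike. Each is an allyl methyl sulfoxide: C9 is the centre of the allyl unit, double-bonded to the methylene end C7 and singly bonded to C8, and C8 is bonded to S2, which bears a methyl group and the oxygen O6. In both reactions C7-O6 forms and C8-S2 breaks, in the same step. C9-C8 rises to a double bond, and C7-C9 and S2-O6 each drop to a single bond. S2, O6, C7, C9 and C8 form a ring of five atoms at the transition state. The varied group sits on C9, next to C7 and C8, the carbons where a bond forms and a bond breaks. Each product is a sulfenate ester: C7 carries O6, O6 carries S2, S2 carries the methyl group, and C8 is the methylene end of the new alkene, with the varied group on C9.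

Both kinds of energy rest on the geometries computed at B3LYP-D3(BJ)/def2-SVP, and the harmonic frequencies are computed there too; either member's barrier starts from the reactant at its lowest located minimum; the level B3LYP-D3(BJ)/def2-SVP and the gas phase apply to every barrier here; at 1.0 kcal/mol or less a gap counts as too close to call; for the free energies every molecule counts as an ideal gas at 1 atm and 298.15 K.

In electronic energy the barrier is 15.8 kcal/mol for the (methoxycarbonyl)methyl member and 12.7 kcal/mol for the dimethoxymethyl member, a gap of 3.1 kcal/mol with the dimethoxymethyl member as the lower.

The (methoxycarbonyl)methyl member comes to a barrier of 16.2 kcal/mol in free energy, the dimethoxymethyl member to one of 12.9 kcal/mol: the two lie 3.3 kcal/mol apart, and the dimethoxymethyl member has the lower barrier.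

The change from electronic energy to free energy moves the (methoxycarbonyl)methyl member's barrier by +0.4 kcal/mol and the dimethoxymethyl member's by +0.2 kcal/mol; the dimethoxymethyl member's barrier less the (methoxycarbonyl)methyl member's makes a gap of -3.1 kcal/mol before the change and of -3.3 kcal/mol after, a move of 0.2 kcal/mol.

For the 155 pairs counted in this class, which 130 reactions make up, the median size of a barrier's move is 0.3 kcal/mol, that of a gap's move 0.4 kcal/mol; 1.0 kcal/mol or less is the move of eight gaps in ten; of the 99 pairs with a called gap in electronic energy the order is the same in free energy for 86, the other way round for none and too close to call for 13; this pair is among those counted.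

Where a further pair of the class comes in, the estimate of the gap in free energy is the gap in electronic energy, to within 1.0 kcal/mol in eight cases of ten; a barrier's own median move, 0.3 kcal/mol, does not exceed a gap's 0.4 kcal/mol; what is counted is what the change of the kind of energy does to a pair's gap, not the error of the harmonic treatment.

Here the gap moves by 0.2 kcal/mol, which is within the allowance of 1.0 kcal/mol; and the order stands: the lower barrier is the dimethoxymethyl member's in electronic energy and in free energy.

How often such an estimate holds was counted on some computed cases of the class; for further cases it may hold less often.

The electronic barriers are better taken from ωB97M-V/def2-TZVP, which on the same geometries gives 29.9 kcal/mol for the (methoxycarbonyl)methyl member and 25.1 kcal/mol for the dimethoxymethyl member.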